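`F[C:2]F.O=C[C:7](Br)=[CH2:1]`

Two fluorines sit on C2, a bromine and a formyl group on C7, and two hydrogens on C1, in the step drawn as `F[C:2]F.O=C[C:7](Br)=[CH2:1]>>O=C[C@@:7]1(Br)[C:2](F)(F)[CH2:1]1`. The step drawn here, read from left to right, is an addition of a singlet carbene to an alkene (cyclopropanation).

What are the two molecules on the left? The one holding C2 is difluorocarbene, a carbon bonded to its two fluorines and to nothing else. The other is a three-carbon aldehyde: C7 carries the formyl group and is joined by a double bond to C1, the methylene end.

What stands on the right? One molecule, a cyclopropane bearing a formyl group.

Which bonds change? Two bonds form, C2-C1 and C2-C7, both at the carbene carbon. C1-C7 drops to a single bond. No bond breaks.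

What does the drawing add at C7? Its four neighbours now differ, and the product is drawn as one configuration at this stereocentre.

The geometries come from B3LYP-D3(BJ)/def2-SVP and stay the same at both levels; each reaction energy is taken between the separate, relaxed molecules of the two sides; electronic energies in the gas phase are used throughout.

From B3LYP-D3(BJ)/def2-SVP to ωB97M-V/def2-TZVP this step's reaction energy goes from -51.2 kcal/mol to -46.1 kcal/mol; that is a shift of +5.1 kcal/mol.

Within the class, over 153 counted steps, the same change of level shifts the reaction energy by +5.1 kcal/mol in the median, by +3.3 kcal/mol to +5.7 kcal/mol in eight of ten; this step is among those counted and lies inside that span.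

Given a further step of the class, add 5.1 kcal/mol to the value at B3LYP-D3(BJ)/def2-SVP, and the result estimates that step's reaction energy at ωB97M-V/def2-TZVP, give or take 1.8 kcal/mol, as far as that span reaches from the median; what the margin covers is the shift's spread among the counted steps, not the error of either level.

Worked on this step, -51.2 kcal/mol plus 5.1 kcal/mol makes -46.1 kcal/mol: the value at ωB97M-V/def2-TZVP, to the tenth; taken over unchanged, the value at B3LYP-D3(BJ)/def2-SVP would lie 5.1 kcal/mol from the one at ωB97M-V/def2-TZVP.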